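Start with the two molecules as drawn. The alkene `C[CH:5]=[CH2:6]` carries a methyl group on C5, while C6 is a plain methylene end. Its partner `N#C[CH:3](N)[NH2:4]` has a central carbon, C3, that bears a cyano group, a free amino group, the hydrogen H3 and the nitrogen N4; N4 in turn holds H4. The products are `[H]/N=C(/N)C#N` and `CCC`, so the alkene has taken up two hydrogens and the diamine has given them away.

The bookkeeping is simple. H3-C3 breaks and C5-H3 forms. H4-N4 breaks and C6-H4 forms. C3-N4 rises to a double bond, and C5-C6 drops to a single bond. At the saddle point the reacting atoms C3, N4, H4, C6, C5 and H3 form a ring of six atoms. The saddle point and the minima on both sides were optimised at B3LYP-D3(BJ)/def2-SVP, and every other level named below is a single point on those structures.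

A chemist who wants to use this number has two plain questions. How high is the barrier for handing over both hydrogens? And how much does the answer depend on the level that is quoted with it?

A convention is needed before any energy: unless something else is named, an energy here is an electronic energy at B3LYP-D3(BJ)/def2-SVP in the gas phase, and a barrier is counted from the separated molecules.

The shifts come ahead of the barriers themselves. For the part that belongs to the dispersion correction, at B3LYP-D3(BJ)/def2-SVP, in electronic energy, the D3(BJ) dispersion term lowers the barrier, counted from the separated molecules, by 6.0 kcal/mol. For the other level, in electronic energy in the gas phase, the change from B3LYP-D3(BJ)/def2-SVP to ωB97M-V/def2-TZVP//B3LYP-D3(BJ)/def2-SVP raises the barrier, counted from the separated molecules, by 13.6 kcal/mol.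

Now the barriers, level by level. The geometry's own level has a 28.4 kcal/mol barrier in electronic energy above the separated molecules at B3LYP-D3(BJ)/def2-SVP in the gas phase. With the dispersion term left out, the calculation finds a 34.3 kcal/mol barrier in electronic energy above the separated molecules at B3LYP/def2-SVP//B3LYP-D3(BJ)/def2-SVP in the gas phase. The third entry is a 42.0 kcal/mol barrier in electronic energy above the separated molecules at ωB97M-V/def2-TZVP//B3LYP-D3(BJ)/def2-SVP in the gas phase.

What does the exchange of hydrogens give back once propane and the imine have separated? The geometry's own level has a reaction energy in electronic energy between the separate, relaxed molecules of the two sides at B3LYP-D3(BJ)/def2-SVP in the gas phase that comes to -20.2 kcal/mol. The computed value for the second level is a reaction energy in electronic energy between the separate, relaxed molecules of the two sides at B3LYP/def2-SVP//B3LYP-D3(BJ)/def2-SVP in the gas phase that comes to -20.3 kcal/mol. The third level yields a reaction energy in electronic energy between the separate, relaxed molecules of the two sides at ωB97M-V/def2-TZVP//B3LYP-D3(BJ)/def2-SVP in the gas phase that comes to -15.9 kcal/mol.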